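Which bonds have to be made and broken between the labelled atoms of `[CH:5]#[N+:9][CH2-:7].CC(=O)N[C:8](C)=[CH2:2]>>CC(=O)N[C@@:8]1(C)[CH2:7][N:9]=[CH:5][CH2:2]1`?

The step drawn here, read from left to right, is a 1,3-dipolar cycloaddition of a nitrile ylide to an alkene.

Two bonds form, C5-C2 and C7-C8, and no bond breaks. C2-C8, a double bond in the alkene, drops to a single bond.

What does the first molecule bring? The nitrile ylide `[CH:5]#[N+:9][CH2-:7]` is a chain of three heavy atoms: C5, N9 and C7. C5 bears one hydrogen and is joined to N9 by a triple bond. N9 carries the formal positive charge and is joined to C7 by a bond drawn single. C7 bears two hydrogens and the formal negative charge. The molecule has no other substituent.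

What does the second molecule bring? The alkene `[CH2:2]=[C:8](C)NC(C)=O` has its double bond between C2 and C8. C2 is a methylene end, with two hydrogens and no other substituent. C8 bears a methyl group and the nitrogen of an acetamide group. That nitrogen keeps its one hydrogen, and the acetamide group stays as drawn on both sides of the arrow.

Which end of the ylide is joined to which end of the alkene? C5, with its one hydrogen, is joined to the methylene end C2. C7 is joined to C8, the carbon with the two substituents.

What is new in the product `CC(=O)N[C@:8]1(C)[CH2:2][CH:5]=[N:9][CH2:7]1`? It has a five-membered ring of C8, C7, N9, C5 and C2, with a double bond between N9 and C5 and no formal charges. C8 is a stereocentre that bears the methyl group, the acetamide nitrogen, C7 and C2.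

B3LYP-D3(BJ)/def2-SVP, gas phase, for energies, geometries and harmonic frequencies alike; in this class two molecules meet at the saddle point, and both barriers count from the separated molecules. The energy that vibrations keep at absolute zero, the zero-point energy, differs between starting point and saddle point: that difference is added. This reaction's barrier: 7.0 kcal/mol in electronic energy, 8.4 kcal/mol with zero-point energy; the correction is +1.4 kcal/mol. In the 104 reactions counted for this class the median correction is +1.4 kcal/mol, four in five from +1.0 kcal/mol to +1.6 kcal/mol. For a further reaction of the class: its electronic barrier plus 1.4 kcal/mol, margin 0.4 kcal/mol: enough in at least four of five counted reactions. 7.0 kcal/mol plus 1.4 kcal/mol makes 8.4 kcal/mol; computed: 8.4 kcal/mol; the gap, 0.0 kcal/mol, lies inside the margin.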